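Two bonds have to be made in `[CH:6]#[N+:8][CH2-:1].CO[C:5]#[C:2]C>>CO[C:5]1=[C:2](C)[CH2:1][N:8]=[CH:6]1`, C6-C5 and C1-C2, and the triple bond C5-C2 has to give way to a double bond. As drawn, from left to right, this step is a 1,3-dipolar cycloaddition of a nitrile ylide to an alkyne. The ylide `[CH:6]#[N+:8][CH2-:1]` has a terminal carbon C6 bearing one hydrogen, triply bonded to the positively charged N8, which is singly bonded to C1, a methylene carbon with the formal negative charge. In the alkyne `C[C:2]#[C:5]OC`, C5 bears a methoxy group and C2 a methyl group. C6 bonds to the methoxy-bearing carbon and the methylene end to the methyl-bearing carbon. In the product `COC1=C(C)CN=C1`, a ring of five atoms is new, the formal charges are gone, and the ylide's triple bond is now a double bond. Electronic energies in the gas phase, barriers from the complex of the two partners; both levels on geometries from B3LYP-D3(BJ)/def2-SVP. The barrier of this step: 14.0 kcal/mol at B3LYP-D3(BJ)/def2-SVP; 14.6 kcal/mol at ωB97M-V/def2-TZVP; the move, +0.6 kcal/mol. Its class, 61 steps computed alike, has a median of +1.2 kcal/mol for that change, with eight of ten from +0.5 kcal/mol to +1.9 kcal/mol: this step lies inside that span. For a next step of this class computed alike, add the class's median to its barrier at B3LYP-D3(BJ)/def2-SVP and allow 0.7 kcal/mol either way for the barrier at ωB97M-V/def2-TZVP: no fewer than eight of ten counted steps lay within the allowance. With nothing added this step's barriers at B3LYP-D3(BJ)/def2-SVP and at ωB97M-V/def2-TZVP lie 0.6 kcal/mol apart; the median puts the sum at 15.2 kcal/mol, a distance of 0.6 kcal/mol: within the allowance. This step is one of the 61 steps counted.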